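`N#Cc1c(sc([c:7]1[O-:8])C(=O)OCC)SC.[Br:4][CH2:2]c1ccc(F)cc1`

Student: What happens when the substrate meets the fluorobenzyl bromide?

Tutor: At the transition state, how close is O8 to C2, and how far is Br4 from it? Begin with the drawing: `N#Cc1c(sc([c:7]1[O-:8])C(=O)OCC)SC.[Br:4][CH2:2]c1ccc(F)cc1>>c1c(ccc(F)c1)[CH2:2][O:8][c:7]1c(C#N)c(sc1C(OCC)=O)SC.[Br-:4]`

Read the two sides. In the reactants O8 bears the negative charge and is bonded to the ring carbon C7, which stands between the carbon with the ester group and the carbon with the cyano group. C2 carries two hydrogens, the fluorophenyl ring and Br4. In the products O8 is bonded to C2, and Br4 stands alone as bromide. So O8-C2 forms and C2-Br4 breaks.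

The drawing shows a halide displacement at carbon by an aryloxide.

Now the geometry. The fluorobenzyl bromide shows C2-Br4 at 1.98 Å at the path's start. Between the two sides comes the saddle point, with 1.91 Å for O8-C2 and 2.65 Å for C2-Br4 at the transition state. The new ether linkage in the product shows an O8-C2 distance of 1.46 Å at the product end of the path. What angle do the three reacting atoms make? The calculation finds an angle O8-C2-Br4 of 167° at the saddle point.

How much of each bond at C2 is present in that structure? For this question, GFN2-xTB provided charges and Wiberg bond orders. The computed structure has an O8-C2 bond order of 0.39 at the transition state and a C2-Br4 bond order of 0.36. And what about the bond that joins O8 to the ring? Here the computation yields a C7-O8 bond order of 1.33.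

Which partner supplies the electrons? The substrate has given up charge at the saddle point, and the fluorobenzyl bromide has taken up charge at the saddle point.

One question remains: how high is the climb to this structure? OrbMol v2 (a neural network potential) supplied energies and coordinates. For the height, the scale is gas-phase free energy (low modes treated after Grimme, 298 K, 1 atm), from the complex of the two partners, except where stated. The step has a barrier that comes to 17.6 kcal/mol. One starting conformer stands behind the barrier. The potential aims to copy ωB97M-V in def2-TZVPD.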